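`CC(=O)[N-:3][N+:8](C)=[CH2:6].C[C:9](C)=[CH2:4]`

Two bonds have to be made here, C6-C4 and N3-C9, and you can read them straight off `CC(=O)[N-:3][N+:8](C)=[CH2:6].C[C:9](C)=[CH2:4]>>CC(=O)[N:3]1[N:8](C)[CH2:6][CH2:4][C:9]1(C)C`. As drawn, from left to right, this step is a 1,3-dipolar cycloaddition of an azomethine imine to an alkene.

And what has to be broken? Nothing is lost outright. C6-N8 drops to a single bond, and C4-C9 drops to a single bond.

Now take the molecules one at a time. The azomethine imine `CC(=O)[N-:3][N+:8](C)=[CH2:6]` has a chain of three reacting atoms: N3, N8 and C6. What sits on each of them? N3 carries the negative formal charge and an acetyl group, attached through its carbonyl carbon. N8 stands in the middle of the chain and carries the positive formal charge and a methyl group. C6 is a methylene end, with two hydrogens beside its double bond to N8.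

The alkene `C[C:9](C)=[CH2:4]` has two distinct ends. C4 is a methylene end with two hydrogens. C9 bears two methyl groups and no hydrogen.

Which end of the alkene goes to which end of the chain? As drawn, the methylene end C4 meets the methylene end C6, and C9, with its two methyl groups, meets N3, the nitrogen with the acetyl group.

What is new in the product `CC(=O)[N:3]1[N:8](C)[CH2:6][CH2:4][C:9]1(C)C`? It has a five-membered ring of two neighbouring nitrogens and three carbons, and it has no formal charges. N3 now bears C9 beside N8 and its acetyl group, and C9 bears N3, C4 and its two methyl groups.

Counted from the separated molecules: electronic energies, gas phase, geometries from B3LYP-D3(BJ)/def2-SVP throughout. -9.6 kcal/mol: by so much this step's barrier moves from B3LYP/def2-SVP, 16.7 kcal/mol, to B3LYP-D3(BJ)/def2-SVP, 7.1 kcal/mol. That move has a median of -9.6 kcal/mol in its class (95 steps computed alike) and runs from -10.3 kcal/mol to -8.2 kcal/mol in eight of ten: this step lies inside that span. The barrier at B3LYP/def2-SVP with the class's median added came within 1.4 kcal/mol of the barrier at B3LYP-D3(BJ)/def2-SVP in eight of ten or more of these steps: allow for as much on a next step of the class. Tried on this step: 7.1 kcal/mol expected, 7.1 kcal/mol found at B3LYP-D3(BJ)/def2-SVP: off by 0.0 kcal/mol, inside the allowance.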